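What sits on the reacting atoms? In `Fc1cccc([N:5]=[N+:2]=[N-:9])c1.N#C[C:8](C#N)=[CH2:3]>>N#C[C:8]1(C#N)[N:5](c2cccc(F)c2)[N:2]=[N:9][CH2:3]1`, C8 carries two cyano groups, C3 carries two hydrogens, and N5 carries the 3-fluorophenyl group. The other member starts from `CC[N:5]=[N+:2]=[N-:9]`, with an ethyl group on N5 and the same partner, `[CH2:3]=[C:8](C#N)C#N`. Two bonds form, N5-C8 and N9-C3, and a five-membered ring closes. The varied group sits on an atom that receives a new bond. The fluorine sits on the ring, meta to the carbon that bears N5, outside the reacting atoms.

What has to be known? The first thing is whether this one change touches the barrier, and in which direction. From the structures, the forecaster reasoned that an aryl group on N5 would extend the pi system of the azide and raise its highest filled orbital. The forecaster expected positive character on N5 at the transition state. It reasoned that the ring would stabilize this by conjugation, while the ethyl group could do so only weakly. The meta fluorine should erode part of that benefit. Bending of the azide should also cost the aryl member some conjugation. The forecaster concluded that the 3-fluorophenyl member would have the lower barrier, and it guessed a size for the gap.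

Unless something else is named, barriers are counted from the separated molecules and given in electronic energy, in the gas phase, at ωB97M-V/def2-TZVP//B3LYP-D3(BJ)/def2-SVP. The blind forecast that the 3-fluorophenyl member would have the lower barrier does not hold: the barrier in electronic energy above the separated molecules at ωB97M-V/def2-TZVP//B3LYP-D3(BJ)/def2-SVP in the gas phase for the ethyl member, 15.9 kcal/mol, is lower than that for the 3-fluorophenyl member, 18.3 kcal/mol. On the size of the gap, the blind forecast of 2.0 kcal/mol for the gap by which the 3-fluorophenyl member would lie below the other, both barriers taken in electronic energy above the separated molecules at ωB97M-V/def2-TZVP//B3LYP-D3(BJ)/def2-SVP in the gas phase, came out 4.4 kcal/mol too large. As a plain difference, the barrier in electronic energy above the separated molecules at ωB97M-V/def2-TZVP//B3LYP-D3(BJ)/def2-SVP in the gas phase of the 3-fluorophenyl member lies 2.4 kcal/mol above that of the ethyl member.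

A difference in barrier alone leaves the transition states unseen, so what do they look like? The bond orders are of Wiberg's kind, in the IAO basis and the charges are IAO charges, at B3LYP-D3(BJ)/def2-SVP. The bond to ask about is N5-C8, on the atom that carries the varied group, and then N9-C3. At the transition state of the 3-fluorophenyl member, N9-C3 is further along than N5-C8, and N9-C3 is further along than N5-C8 at the transition state of the ethyl member. How far has each bond come in the two members, and what sits on the reacting atoms? The two members are about the same in the share of its change in bond order that N5-C8 has made, the share of its change in bond order that N9-C3 has made, the charge on N5, the charge on C8 and the charge on C3, all at the transition state.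

That list leaves out N9. Its charge comes to -0.13 e on N9 at the transition state of the 3-fluorophenyl member, beside -0.15 e on N9 at the transition state of the ethyl member.

Where on the path do these saddle points stand? The transition state is early in both members.

And where does the step end, once the ring is closed? The reaction energy in electronic energy between the separate, relaxed molecules of the two sides at ωB97M-V/def2-TZVP//B3LYP-D3(BJ)/def2-SVP in the gas phase for the 3-fluorophenyl member, -20.2 kcal/mol, is higher than that for the ethyl member, -24.1 kcal/mol.

One check remains: how do the two barriers look at the level used for the geometries? The barrier in electronic energy above the separated molecules at B3LYP-D3(BJ)/def2-SVP in the gas phase for the 3-fluorophenyl member, 11.2 kcal/mol, is higher than that for the ethyl member, 9.8 kcal/mol.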